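The question is how high the barrier of the step `COC(=O)C[C:6]1=[N:3][C@H:5](C)[CH2:1]1>>COC(=O)C[C:6](/[N:3]=[CH:5]/C)=[CH2:1]` is, and what the quoted number depends on.

The reactant `COC(=O)C[C:6]1=[N:3][C@H:5](C)[CH2:1]1` is a four-membered ring of three carbons and one nitrogen. C6 is double-bonded to N3 and carries a methylene group that leads on to the methyl ester. C5 carries a methyl group and one hydrogen and is bonded to N3. C1 is the ring methylene, bonded to both C5 and C6. On the way to `[CH2:1]=[C:6](CC(=O)OC)/[N:3]=[CH:5]/C`, C1-C5 breaks, C1-C6 rises to a double bond, N3-C5 rises to a double bond, and C6-N3 drops to a single bond. The step drawn here, read from left to right, is a four-electron ring opening of a 1-azetine.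

How high does the saddle point of this change stand above the reactant? And how does that number move with the kind of energy, the level of theory and the medium? Barriers are counted from the reactant at its lowest located minimum; unless something else is named they are given in electronic energy, in the gas phase, at ωB97M-V/def2-TZVP//B3LYP-D3(BJ)/def2-SVP. The calculation finds a barrier in electronic energy above the reactant at its lowest located minimum at ωB97M-V/def2-TZVP//B3LYP-D3(BJ)/def2-SVP in the gas phase that comes to 35.6 kcal/mol.

Now the kind of energy. With zero-point energy included, the step has a barrier in electronic energy with zero-point energy above the reactant at its lowest located minimum at ωB97M-V/def2-TZVP//B3LYP-D3(BJ)/def2-SVP in the gas phase that comes to 33.6 kcal/mol. As an enthalpy, it shows a barrier in enthalpy above the reactant at its lowest located minimum at ωB97M-V/def2-TZVP//B3LYP-D3(BJ)/def2-SVP in the gas phase that comes to 33.7 kcal/mol. The harmonic free energy gives a barrier in free energy (harmonic, 1 atm) above the reactant at its lowest located minimum at ωB97M-V/def2-TZVP//B3LYP-D3(BJ)/def2-SVP in the gas phase that comes to 34.0 kcal/mol. With the low modes treated after Grimme, the step has a barrier in free energy (low modes after Grimme, 1 atm) above the reactant at its lowest located minimum at ωB97M-V/def2-TZVP//B3LYP-D3(BJ)/def2-SVP in the gas phase that comes to 33.8 kcal/mol.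

The standard state of a free energy for a dissolved species is the fixed reference concentration at which that species is taken to stand. On the molar reference, the harmonic treatment gives a barrier in free energy (harmonic, 1 M) above the reactant at its lowest located minimum at ωB97M-V/def2-TZVP//B3LYP-D3(BJ)/def2-SVP in the gas phase that comes to 34.0 kcal/mol. The Grimme treatment on that reference gives a barrier in free energy (low modes after Grimme, 1 M) above the reactant at its lowest located minimum at ωB97M-V/def2-TZVP//B3LYP-D3(BJ)/def2-SVP in the gas phase that comes to 33.8 kcal/mol.

Next comes the level of theory, on unchanged geometries. With the saddle point and the minima on both sides kept as optimised at B3LYP-D3(BJ)/def2-SVP, the barrier in electronic energy above the reactant at its lowest located minimum in the gas phase comes to 33.1 kcal/mol at B3LYP-D3(BJ)/def2-SVP, 33.8 kcal/mol at B3LYP-D3(BJ)/6-31G(d), 36.2 kcal/mol at PBE0-D3(BJ)/def2-SVP, 38.1 kcal/mol at ωB97X-D/def2-SVP and 35.6 kcal/mol at ωB97M-V/def2-TZVP. Set against the geometry's own level, going from B3LYP-D3(BJ)/def2-SVP to B3LYP-D3(BJ)/6-31G(d)//B3LYP-D3(BJ)/def2-SVP, in electronic energy in the gas phase, moves the barrier, counted from the reactant at its lowest located minimum, by 0.7 kcal/mol, which counts as about the same. The second comparison is that going from B3LYP-D3(BJ)/def2-SVP to PBE0-D3(BJ)/def2-SVP//B3LYP-D3(BJ)/def2-SVP, in electronic energy in the gas phase, raises the barrier, counted from the reactant at its lowest located minimum, by 3.1 kcal/mol. The third is that going from B3LYP-D3(BJ)/def2-SVP to ωB97X-D/def2-SVP//B3LYP-D3(BJ)/def2-SVP, in electronic energy in the gas phase, raises the barrier, counted from the reactant at its lowest located minimum, by 5.0 kcal/mol.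

The continuum solvents come last. For the polar nitrile, going from the gas phase to a conductor-like polarizable continuum model of acetonitrile at B3LYP-D3(BJ)/def2-SVP, in electronic energy, moves the barrier, counted from the reactant at its lowest located minimum, by 0.1 kcal/mol, which counts as about the same, and going from the gas phase to the SMD (solvation model based on density) continuum model of acetonitrile at B3LYP-D3(BJ)/def2-SVP, in electronic energy, moves the barrier, counted from the reactant at its lowest located minimum, by 0.8 kcal/mol, which counts as about the same. For the aromatic solvent, going from the gas phase to a conductor-like polarizable continuum model of toluene at B3LYP-D3(BJ)/def2-SVP, in electronic energy, moves the barrier, counted from the reactant at its lowest located minimum, by 0.0 kcal/mol, which counts as about the same, and going from the gas phase to the SMD (solvation model based on density) continuum model of toluene at B3LYP-D3(BJ)/def2-SVP, in electronic energy, moves the barrier, counted from the reactant at its lowest located minimum, by 0.7 kcal/mol, which counts as about the same.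

Where does the step lead? The step has a -6.7 kcal/mol reaction energy in electronic energy between the minima at the two ends of the path at B3LYP-D3(BJ)/def2-SVP in the gas phase. It also has a -3.1 kcal/mol reaction energy in electronic energy between the minima at the two ends of the path at ωB97M-V/def2-TZVP//B3LYP-D3(BJ)/def2-SVP in the gas phase.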